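A: In `N[O:4][CH2:5][CH:8](O)[NH2:9]>>N[O:4][CH:8](O)[CH2:5][NH2:9]` two bonds have to be made and two broken: C5-N9 and C8-O4 form, C5-O4 and C8-N9 break.

B: Read the two sides for me. What is attached to each carbon?

A: On the left, C5 is a methylene carbon carrying O4, and O4 carries an amino group. C8 carries a hydroxyl group, one hydrogen and N9, which is an amino nitrogen. On the right, O4 is attached to C8, with its amino group still in place, and the hydroxyl group stays on C8. C5 is again a methylene carbon, now carrying N9.

B: So O4 and N9 trade carbons, and the bond joining the two carbons stays in place.

A: Yes, and at the transition state the reacting atoms O4, C5, C8 and N9 form a ring of four atoms.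

B: Then we need the conventions in place before any numbers.

A: Agreed: energies are given in electronic energy at B3LYP-D3(BJ)/def2-SVP in the gas phase, unless something else is named, and a barrier is counted from the minimum at the reactant end of the path. For the bonds, by bond order is meant the Wiberg bond order in the IAO basis.

B: Good. Take the pair C5 and N9, then the pair C8 and O4. Where do they stand on the way up?

A: In the calculation, at 23% of the stretch of the path in which the bonds change the electronic energy at B3LYP-D3(BJ)/def2-SVP in the gas phase is 63.2 kcal/mol above the minimum at the reactant end of the path, with C5-N9 at 2.00 Å (bond order 0.19), C8-O4 at 2.33 Å (0.03), C5-O4 at 1.81 Å (0.68), C8-N9 at 1.67 Å (0.82).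

B: And the top of the path, how high is it?

A: The calculation gives a 92.0 kcal/mol barrier in electronic energy above the minimum at the reactant end of the path at B3LYP-D3(BJ)/def2-SVP in the gas phase. Right beside it stands a 94.7 kcal/mol barrier in electronic energy above the minimum at the reactant end of the path at ωB97M-V/def2-TZVP//B3LYP-D3(BJ)/def2-SVP in the gas phase.

B: Where does the transition state lie?

A: The transition state lies at 46% of the stretch of the path in which the bonds change. As for bond order, the four forming and breaking bonds have made 50% of their change in bond order at the transition state, on average: by that measure (under 40% early, over 60% late) it is central; where it lies on the way, in per cent of the stretch, is another measure. The path runs in one stage.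

B: Do the bonds change together or one after the other?

A: Along the path C5-O4 changes before C8-O4, and along the path C8-N9 changes before C8-O4.

B: At what point of the stretch do the two bonds at O4 reach the middle of their change?

A: C5-O4 reaches half of its change at 35% of the stretch of the path in which the bonds change, and C8-O4 reaches half of its change at 67% of that stretch.

B: Now the far side of the top. What do C5-O4 and C8-N9 show there, and the two new bonds with them?

A: On that side, at 98% of the stretch of the path in which the bonds change the electronic energy at B3LYP-D3(BJ)/def2-SVP in the gas phase is 20.3 kcal/mol above the minimum at the reactant end of the path, with C5-N9 at 1.45 Å (bond order 1.01), C8-O4 at 1.67 Å (0.78), C5-O4 at 2.36 Å (0.02), C8-N9 at 2.32 Å (0.03). The point at 98% of that stretch is not the path's end: its energy stands 21.6 kcal/mol above the minimum at the product end of the path. Last comes a reaction energy in electronic energy between the minima at the two ends of the path at B3LYP-D3(BJ)/def2-SVP in the gas phase that comes to -1.3 kcal/mol.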